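The forecaster thought at once of a retro-ene fragmentation on seeing `[CH2:9]=[C:6](C)[CH:3]1N[CH:7]1[CH3:2]`, a three-membered nitrogen ring with a methyl group on one ring carbon and an isopropenyl group on the other. The drawn structures show what has to happen on the way to `[CH2:2]=[CH:7]N[CH:3]=[C:6](C)[CH3:9]`. The methyl hydrogen H2 leaves C2, that is, C2-H2 breaks. The same hydrogen lands on the terminal alkene carbon, where C9-H2 forms. The ring bond C3-C7 breaks. The nitrogen stays bonded to both of its carbons throughout. C7-C2 rises to a double bond, C6-C3 rises to a double bond, and C9-C6 drops to a single bond. The six atoms H2, C2, C7, C3, C6 and C9 make up the ring in which all of this takes place.

The forecaster reasoned that opening the small ring and making two new double bonds next to nitrogen should release energy. It reasoned that this release should keep the transition state from lying toward the product side. Against that, the forecaster argued that cutting a carbon-carbon single bond and stretching a bond to hydrogen on a plain methyl group should both be costly. The forecaster concluded that these two influences would balance and that the transition state should be central. On the same reasoning the barrier was expected to lie above that of a ring opening helped by the heteroatom, and it was expected to lie below that of a comparable fragmentation lacking the small ring. For the geometry, the forecaster pictured a fairly even pericyclic transition state. The ring bond should be stretched beyond its normal length while still holding on, and the hydrogen was expected to sit roughly midway between its two carbons.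

Now to what the calculation gives, starting with the geometry. The ring bond starts out as C3-C7 at 1.50 Å at the reactant end of the path, and the methyl bond to hydrogen as C2-H2 at 1.10 Å. At the saddle point the calculation finds 1.49 Å for C9-H2 and 1.34 Å for C2-H2 and 1.96 Å for C3-C7 at the transition state. On the position of the hydrogen between its two carbons, C9-H2 at the transition state, 1.49 Å, is longer than C2-H2, 1.34 Å. Once the transfer is complete the calculation gives C9-H2 at 1.11 Å at the product end of the path.

Lengths are one way to look at the saddle point; the electron bookkeeping is another. A note on terms: the charges are IAO charges and the bond orders are of Wiberg's kind, in the IAO basis, at B3LYP-D3(BJ)/def2-SVP. For the hydrogen transfer the calculation gives C9-H2 with a bond order of 0.40 at the transition state and C2-H2 with a bond order of 0.52. For the ring bond, C3-C7 stands at 57% of its change in bond order. Over the whole set, on average the three forming and breaking bonds stand at 48% of their change in bond order. The calculation also gives a synchronicity of 0.91 at the transition state, and along the path the bonds change in one stage. The travelling hydrogen carries a charge of 0.13 e on H2 at the reactant end of the path and a charge of 0.15 e on H2 at the transition state.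

What does the passage through this six-membered ring cost? On conventions, energies are given in electronic energy at ωB97M-V/def2-TZVP//B3LYP-D3(BJ)/def2-SVP in the gas phase, unless something else is named, and a barrier is counted from the minimum at the reactant end of the path. The calculation gives a barrier of 42.6 kcal/mol in electronic energy above the minimum at the reactant end of the path at ωB97M-V/def2-TZVP//B3LYP-D3(BJ)/def2-SVP in the gas phase. For the overall balance it gives a reaction energy of -10.4 kcal/mol in electronic energy between the minima at the two ends of the path at ωB97M-V/def2-TZVP//B3LYP-D3(BJ)/def2-SVP in the gas phase.

That leaves the accounting, item by item. On the new bond to hydrogen: the blind forecast of 1.45 Å for C9-H2 at the transition state came out 0.04 Å too short, which counts as a hit. On the ring bond: the forecast of 2.10 Å for C3-C7 came out 0.14 Å too long, which counts as a hit. On where the saddle point lies along the path: the blind forecast that the transition state would be central holds: this is a central transition state. On the height of the barrier: the blind forecast of 36.0 kcal/mol for the barrier in electronic energy above the minimum at the reactant end of the path at ωB97M-V/def2-TZVP//B3LYP-D3(BJ)/def2-SVP in the gas phase came out 6.6 kcal/mol too low.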